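Put yourself where the forecaster stood. It could see the structures at both ends of the step, the bonds that change, and the level and medium of the calculation; it could see no number from that calculation.

Here is the step as drawn: `COC(=O)C[C:2](=[O:4])[SiH:7](C)C>>COC(=O)C[C:2][O:4][SiH:7](C)C`. The step drawn here, read from left to right, is a 1,2-shift of silicon from carbon to oxygen in an acylsilane.

What can you read off the left side? C2 is the carbonyl carbon, double-bonded to O4 and joined to Si7 and to a methylene group, and that methylene group carries the ester group. Si7 bears one hydrogen and two methyl groups. And the right side? Si7 is now bonded to O4, and C2 keeps only two neighbours, O4 and the methylene carbon. So Si7-O4 forms and Si7-C2 breaks in the same step, and C2-O4 drops to a single bond.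

What should such a step cost? The forecaster reasoned that the product was a carbene, so that divalent carbon should be expensive. It argued that silicon would be strongly drawn to oxygen, and that the silicon-oxygen bond formed would be much stronger than the silicon-carbon bond broken. The forecaster concluded that this gain should offset part of the cost of the divalent carbon. The forecaster judged that the methylene group with its ester would exert a mild inductive effect on C2. It guessed a barrier from that balance.

Where should the saddle point lie along the path? The forecaster expected a clearly endothermic step with a carbene as its product. It expected a late transition state that would look like the carbene, with silicon already close to oxygen.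

And the distances? The forecaster pictured silicon bridging C2 and O4 at the transition state. It expected Si7-C2 to be stretched beyond its normal length, while it expected Si7-O4 to have contracted toward a finished single bond. It guessed a value for each of the two distances.

Now turn to the calculation, one item at a time, and begin with the energy. Energies are given in electronic energy at ωB97M-V/def2-TZVP//B3LYP-D3(BJ)/def2-SVP in the gas phase, unless something else is named, and a barrier is counted from the reactant at its lowest located minimum. The step carries a 25.5 kcal/mol reaction energy in electronic energy between the separate, relaxed molecules of the two sides at ωB97M-V/def2-TZVP//B3LYP-D3(BJ)/def2-SVP in the gas phase. How high is the barrier? The barrier in electronic energy above the reactant at its lowest located minimum in the gas phase, always with the saddle point and the minima on both sides as optimised at B3LYP-D3(BJ)/def2-SVP, comes to 38.8 kcal/mol at B3LYP-D3(BJ)/def2-SVP, 34.7 kcal/mol at B3LYP-D3(BJ)/def2-TZVP, 33.6 kcal/mol at PBE0-D3(BJ)/def2-TZVP, 37.8 kcal/mol at ωB97X-D/6-311+G(d,p) and 31.5 kcal/mol at ωB97M-V/def2-TZVP. The blind forecast of 27.0 kcal/mol for the barrier in electronic energy above the reactant at its lowest located minimum at ωB97M-V/def2-TZVP//B3LYP-D3(BJ)/def2-SVP in the gas phase lies 4.5 kcal/mol under the calculated value.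

Does a surrounding medium move that barrier? Going from the gas phase to the SMD (solvation model based on density) continuum model of acetonitrile at B3LYP-D3(BJ)/def2-SVP, in electronic energy, moves the barrier, counted from the reactant at its lowest located minimum, by 0.2 kcal/mol, which counts as about the same. Going from the gas phase to the SMD (solvation model based on density) continuum model of toluene at B3LYP-D3(BJ)/def2-SVP, in electronic energy, moves the barrier, counted from the reactant at its lowest located minimum, by 0.1 kcal/mol, which counts as about the same.

The geometry comes next. Take the bond that breaks, with an Si7-C2 distance of 1.95 Å at the reactant end of the path. Then comes an Si7-C2 distance of 2.05 Å at the transition state. The forecast of 2.15 Å for Si7-C2 is 0.10 Å longer than the calculated value and counts as a hit.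

Now you look at the bond that forms, with an Si7-O4 distance of 1.75 Å at the product end of the path. Beside that stands an Si7-O4 distance of 1.88 Å at the transition state. The forecast of 1.88 Å for Si7-O4 is exactly the calculated value and counts as a hit.

What do the electrons do on the way up? The bond orders are of Wiberg's kind, in the IAO basis and the charges are IAO charges, at B3LYP-D3(BJ)/def2-SVP. The charges open with a charge of 0.89 e on Si7 at the reactant end of the path and a charge of 1.10 e on Si7 at the transition state. Next stand a charge of -0.38 e on O4 at the reactant end of the path and a charge of -0.44 e on O4 at the transition state. The set ends with a charge of 0.14 e on C2 at the reactant end of the path and a charge of 0.05 e on C2 at the transition state.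

How does the path run? Along the path the bonds change in one stage. So how far have the bonds come at the saddle point? Read them there and you find an Si7-O4 bond order of 0.41 at the transition state, an Si7-C2 bond order of 0.46 and a C2-O4 bond order of 1.63. Si7-O4 has made 59% of its change in bond order, and Si7-C2 has made 47% of its change in bond order. The two forming and breaking bonds have made 53% of their change in bond order on average. The blind forecast that the transition state would be late does not hold: the transition state is central.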